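Question: what happens along the path of the reaction `CS[C:9](=[S:5])[O:3][c:4]1ccccc1C(=O)C(F)(F)F>>CS[C:9]([S:5][c:4]1ccccc1C(=O)C(F)(F)F)=[O:3]`, and where does its transition state lie?

The reactant end holds `CS[C:9](=[S:5])[O:3][c:4]1ccccc1C(=O)C(F)(F)F`. Its six-membered carbon ring carries two neighbouring substituents. C4 bears O3, and the ring carbon next to C4 bears a carbonyl group that ends in a trifluoromethyl group. O3 leads on to C9, and C9 has three partners: O3 by a single bond, S5 by a double bond, and a second sulfur atom that carries a methyl group. S5 is bonded to C9 alone. The ring is thus attached through oxygen, and the terminal atom of the chain is sulfur.

On the other side of the arrow stands `CS[C:9](=[O:3])[S:5][c:4]1ccccc1C(=O)C(F)(F)F`. The ring is now attached through sulfur, and the terminal atom is oxygen: C4 is bonded to S5, and O3 is bonded to C9 alone. The carbonyl group on the ring, the trifluoromethyl group, the methyl group and the second sulfur atom are drawn alike on both sides. C4-S5 forms and C4-O3 breaks. Within the chain, O3-C9 rises to a double bond and C9-S5 drops to a single bond. As drawn, from left to right, this step is a 1,3 shift of an aryl group from oxygen to sulfur in O-aryl thiono compounds.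

Here the level is B3LYP-D3(BJ)/def2-SVP in the gas phase, energies are told in electronic energy and a barrier is measured from the minimum at the reactant end of the path, save where something else is named. Charges are IAO charges and bond orders are Wiberg bond orders in the IAO basis. C4-S5 and C4-O3 are the two bonds to read along the path. The point at 4% of the stretch of the path in which the bonds change has an electronic energy at B3LYP-D3(BJ)/def2-SVP in the gas phase of 14.4 kcal/mol above the minimum at the reactant end of the path, with 2.59 Å for C4-S5 (bond order 0.08), 1.43 Å for C4-O3 (0.92).

Where does the transition state lie? The transition state comes at 53% of the stretch of the path in which the bonds change. What do C4-S5 and C4-O3 look like at that point? The point at 53% of the stretch of the path in which the bonds change has an electronic energy at B3LYP-D3(BJ)/def2-SVP in the gas phase of 36.7 kcal/mol above the minimum at the reactant end of the path, with 2.18 Å for C4-S5 (bond order 0.61), 1.78 Å for C4-O3 (0.50). The two forming and breaking bonds have made 54% of their change in bond order at the transition state, on average: by that measure (under 40% early, over 60% late) it is central; where it lies on the way, in per cent of the stretch, is another measure.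

How high is the barrier? The climb comes out as a barrier of 36.7 kcal/mol in electronic energy above the minimum at the reactant end of the path at B3LYP-D3(BJ)/def2-SVP in the gas phase, with a barrier of 36.4 kcal/mol in electronic energy above the minimum at the reactant end of the path at ωB97M-V/def2-TZVP//B3LYP-D3(BJ)/def2-SVP in the gas phase beside it. The path runs in one stage.

Then the bonds to read are again C4-S5 and C4-O3. The point at 96% of the stretch of the path in which the bonds change has an electronic energy at B3LYP-D3(BJ)/def2-SVP in the gas phase of 12.7 kcal/mol above the minimum at the reactant end of the path, with 1.91 Å for C4-S5 (bond order 0.96), 2.22 Å for C4-O3 (0.05).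

At 96% of that stretch the path is not yet at its end: the energy there lies 23.3 kcal/mol above the minimum at the product end of the path. The calculation gives a reaction energy that comes to -10.6 kcal/mol in electronic energy between the minima at the two ends of the path at B3LYP-D3(BJ)/def2-SVP in the gas phase.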